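`[F:1][C:2][F:6].CC(=O)C(C)(C)[C:3]#[CH:4]>>CC(=O)C(C)(C)[C:3]1=[CH:4][C:2]1([F:1])[F:6]`

`[F:1][C:2][F:6].CC(C)(c1cccc(F)c1)[C:3]#[CH:4]>>CC(C)(c1cccc(F)c1)[C:3]1=[CH:4][C:2]1([F:1])[F:6]`

The two reactions drawn here belong to one class: read from left to right, each is an addition of a singlet carbene to an alkyne (a cyclopropene forms).

What stays the same in both reactions is the carbene, `[F:1][C:2][F:6]`: a single carbon, C2, carrying two fluorines, F1 and F6, and nothing else. The working end of the alkyne is also the same. C3 and C4 are joined by a triple bond, C4 carries the terminal hydrogen, and C3 carries a quaternary carbon with two methyl groups on it.

In the acetyl member and the 3-fluorophenyl member alike, C2 bonds to both alkyne carbons: C2-C4 forms and C2-C3 forms, two new bonds, and no bond breaks. C3-C4, triple in the alkyne, is drawn as a double bond in the product. F1 and F6 stay on C2, and the hydrogen stays on C4.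

The one change is the fourth substituent on the quaternary carbon. In the acetyl member, `[CH:4]#[C:3]C(C)(C)C(C)=O`, it is an acetyl group, joined through its carbonyl carbon. In the 3-fluorophenyl member, `[CH:4]#[C:3]C(C)(C)c1cccc(F)c1`, it is a benzene ring with a fluorine at the meta position, joined through a ring carbon. Either group stands off the reacting atoms but on one of their neighbours: one carbon lies between it and C3.

The products are `CC(=O)C(C)(C)C1=CC1(F)F` and `CC(C)(C1=CC1(F)F)c1cccc(F)c1`. Each is a cyclopropene, a three-membered ring with one double bond, with both fluorines on its saturated ring carbon.

No lower barrier is named where the two lie within 1.0 kcal/mol; one set of geometries, from B3LYP-D3(BJ)/def2-SVP, serves both kinds of energy, and the harmonic frequencies come from there too; the barriers are given at B3LYP-D3(BJ)/def2-SVP, in the gas phase, all of them; both members' barriers are counted from the separated molecules; for the free energies every molecule counts as an ideal gas at 1 atm and 298.15 K; at the saddle point the two molecules move as one: of two molecules' translation and rotation only one molecule's is left, and the free energy counts that loss where the electronic energy does not.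

The acetyl member comes to a barrier of 3.7 kcal/mol in electronic energy, the 3-fluorophenyl member to one of 5.7 kcal/mol: the two lie 2.0 kcal/mol apart, and the acetyl member has the lower barrier.

In free energy one finds a barrier of 16.3 kcal/mol for the acetyl member and of 17.5 kcal/mol for the 3-fluorophenyl member, a gap of 1.2 kcal/mol with the acetyl member as the lower.

The acetyl member's barrier moves by +12.6 kcal/mol from electronic energy to free energy, the 3-fluorophenyl member's by +11.8 kcal/mol: the gap (the 3-fluorophenyl member's barrier less the acetyl member's) goes from +2.0 kcal/mol to +1.2 kcal/mol and so moves by 0.8 kcal/mol.

Over 79 counted pairs, made of 36 reactions of this class, the same change of the kind of energy moves a barrier by 11.8 kcal/mol in the median and a pair's gap by 0.2 kcal/mol, sizes without sign; eight of ten gaps move by 0.5 kcal/mol or less; counted over the 33 pairs whose gap is called in electronic energy: the same order in free energy in 30, the other order in none, too close to call in 3; this pair is one of those counted.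

Where a further pair of the class comes in, the gap in electronic energy stands for the gap in free energy, give or take 0.5 kcal/mol in eight cases of ten; a single barrier is another matter: its median move, 11.8 kcal/mol, is at least twice the gap's, 0.2 kcal/mol; these numbers are on the change of the kind of energy alone, not on how true the harmonic treatment is.

The gap of this pair moves by 0.8 kcal/mol, which lies beyond the 0.5 kcal/mol that covers eight cases of ten; and the order stands: the lower barrier is the acetyl member's in electronic energy and in free energy.

How often such an estimate holds was counted on some computed cases of the class; for further cases it may hold less often.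

The electronic barriers are better taken from ωB97M-V/def2-TZVP, which on the same geometries gives 11.3 kcal/mol for the acetyl member and 12.3 kcal/mol for the 3-fluorophenyl member. By those values the two barriers are too close to rank. In free energy, by the same corrections as above, they become 23.9 kcal/mol for the acetyl member and 24.1 kcal/mol for the 3-fluorophenyl member, so there the two barriers are too close to rank.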